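Question: how high is the barrier of the endo cycloaddition `Br[C:4]([CH:5]=[CH2:3])=[CH2:8].CO/[CH:7]=[CH:6]/[N+](=O)[O-]>>CO[C@@H:7]1[CH2:3][CH:5]=[C:4](Br)[CH2:8][C@H:6]1[N+](=O)[O-]`, how long are the two new bonds at its transition state, and where on the path does that transition state lie?

The forecaster could see the drawn structures, the list of bonds that change, and the level and medium that were asked for; it could see no energy, no length and no bond order. What the structures show is quickly said. Partner A is `[CH2:3]=[CH:5][C:4](=[CH2:8])Br`, which bears C3, C4, C5 and C8, and partner B is `CO/[CH:7]=[CH:6]/[N+](=O)[O-]`, which bears C6 and C7. The bromine sits on C4, the nitro group on C6 and the methoxy group on C7. C3-C7 forms and C8-C6 forms, and a six-membered carbon ring results.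

The forecaster reasoned that the nitro group would outweigh the methoxy group, so that the nitroalkene should act as the electron-poor side. It thought that the end carbons of the bromodiene would play the nucleophile. The forecaster mistook C6 for the most electrophilic site (in this nitroalkene that is C7, β to the nitro group), so the bond from C8 to C6 was expected to be the shorter of the two at the saddle point. The bond from C3 to C7 was expected to trail, since the forecaster wrongly thought C7 less electron-poor than C6, when it is more so, and thought its methoxy group would get in the way of the approach. Because the forecaster assumed strong activation by the nitro group, the free-energy barrier was expected to stay moderate even with the cost of joining two molecules. The forecaster argued that bond reorganisation would already have begun at the shorter contact, so the transition state should be central.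

Now the calculation, starting with geometry. At the methoxy side the optimised saddle point has C3-C7 at 2.16 Å at the transition state. For this bond, the forecast of 2.45 Å for C3-C7 came out 0.29 Å too long. At the nitro side the same structure shows C8-C6 at 2.24 Å. The forecast of 2.12 Å for C8-C6 came out 0.12 Å too short, which counts as a hit. The guess that C8-C6 would be the shorter of the two new bonds, however, does not hold.

The next question is how far the bonds have come, and here the bond orders are of Wiberg's kind, in the IAO basis and the charges are IAO charges, at B3LYP-D3(BJ)/def2-SVP. By this count C3-C7 has covered 40% of the way to its product bond order at the transition state, and C8-C6 has covered 36% of the way to its product bond order. The mean is given as well: on average the two forming bonds stand at 38% of their change in bond order. On the position along the path, the blind forecast that the transition state would be central does not hold: the transition state is early.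

The height remains. As a convention, unless something else is named, an energy here is a free energy (low modes after Grimme, 1 M) at ωB97M-V/def2-TZVP on geometries from B3LYP-D3(BJ)/def2-SVP in the gas phase, and a barrier is counted from the separated molecules. In electronic energy the climb can be split into parts: the 22.6 kcal/mol of electronic energy to distort partner A, the 13.6 kcal/mol of electronic energy to distort partner B and the electronic interaction energy of -19.0 kcal/mol between them add up to the barrier of 17.2 kcal/mol in electronic energy above the separated molecules at B3LYP-D3(BJ)/def2-SVP in the gas phase. With the thermal terms and the reference functional, the calculation arrives at a barrier in free energy (low modes after Grimme, 1 M) above the separated molecules at ωB97M-V/def2-TZVP//B3LYP-D3(BJ)/def2-SVP in the gas phase that comes to 38.0 kcal/mol. Against that value, the blind forecast of 24.5 kcal/mol for the barrier in free energy (low modes after Grimme, 1 M) above the separated molecules at ωB97M-V/def2-TZVP//B3LYP-D3(BJ)/def2-SVP in the gas phase came out 13.5 kcal/mol too low.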